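Start with what sits around the reacting carbons. In `Br[c:3]1[cH:2][cH:5]o[cH:7]1` the two carbons next to the ring oxygen, C5 and C7, are the ends of the four-carbon unit, and the bromine stands on C3, next to C7. In `CC(=O)[C:6](C)=[CH2:4]` the reacting alkene runs from the methylene carbon C4 to C6, and C6 carries both a methyl group and the acetyl group. Two bonds form, C5-C6 and C7-C4. The product `CC(=O)[C@:6]1(C)[C@H:5]2O[C@H:7]([C:3](Br)=[CH:2]2)[CH2:4]1` keeps the oxygen as a bridge, has a double bond between C2 and C3 with the bromine still on C3, and has C6 bonded to four carbons. The transition state is an endo ring of six reacting atoms, with the acetyl carbonyl group s-cis to the reacting C4-C6 double bond.

The forecaster reasoned that the furan ring would give up stabilisation of its own on reacting, so that the energy released should stay limited. It thought that the bromine should matter little either way. The forecaster argued that the conjugated carbonyl group should help the alkene along, while the methyl group on C6 was expected to push the barrier up somewhat and to take something off the energy released.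

Now the numbers need a convention: the level is ωB97M-V/def2-TZVP//B3LYP-D3(BJ)/def2-SVP in the gas phase and the energies are given in electronic energy, unless something else is named; a barrier is counted from the separated molecules. For this saddle point the calculation gives a barrier in electronic energy above the separated molecules at ωB97M-V/def2-TZVP//B3LYP-D3(BJ)/def2-SVP in the gas phase that comes to 19.2 kcal/mol. As to the height of the climb, the blind forecast of 22.0 kcal/mol for the barrier in electronic energy above the separated molecules at ωB97M-V/def2-TZVP//B3LYP-D3(BJ)/def2-SVP in the gas phase lies 2.8 kcal/mol over the calculated value. The blind forecast of -11.0 kcal/mol for the reaction energy in electronic energy between the separate, relaxed molecules of the two sides at ωB97M-V/def2-TZVP//B3LYP-D3(BJ)/def2-SVP in the gas phase lies 3.8 kcal/mol over the calculated value.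

That first figure is one of several for the same saddle point. Turning to the kind of energy, going from electronic energy to electronic energy with zero-point energy at B3LYP-D3(BJ)/def2-SVP in the gas phase raises the barrier, counted from the separated molecules, by 1.3 kcal/mol. One step on, going from electronic energy to enthalpy at B3LYP-D3(BJ)/def2-SVP in the gas phase moves the barrier, counted from the separated molecules, by 0.7 kcal/mol, which counts as about the same. Next comes the free energy. The free energy of activation is the gap in free energy between the transition state and the starting point of the count. For this saddle point the computed structures yield a barrier in free energy (harmonic, 1 M) above the separated molecules at ωB97M-V/def2-TZVP//B3LYP-D3(BJ)/def2-SVP in the gas phase that comes to 32.1 kcal/mol.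

The other choice is the starting point of the count. The two partners form a complex ahead of the saddle point, and from there one finds a barrier in electronic energy above the complex of the two partners at ωB97M-V/def2-TZVP//B3LYP-D3(BJ)/def2-SVP in the gas phase that comes to 21.8 kcal/mol.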